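I look at the drawing and at nothing else: `COC[CH2:6][OH:3].C/[N:4]=[CH:1]/c1ccco1>>COC[CH:6]=[O:3].C[NH:4][CH2:1]c1ccco1`. The forecaster reasoned that with no catalyst present both hydrogens would have to move within one neutral cyclic transition state. The step drawn here, read from left to right, is an uncatalysed transfer of two hydrogens from an alcohol to an imine. I need names for the two molecules: partner A is `COC[CH2:6][OH:3]`, which bears O3, C6, H6 and H3, and partner B is `C/[N:4]=[CH:1]/c1ccco1`, which bears C1 and N4.

Now I read the structures for myself. C6 carries H6 and is joined to O3. O3 carries H3. The carbon next to C6 bears a methoxy group. C1 bears the furan ring and is double bonded to N4. N4 bears a methyl group. H6-C6 and O3-H3 break. H6-C1 and H3-N4 form. C6-O3 rises to a double bond. C1-N4 drops to a single bond. That settles the bookkeeping, and I commit to it.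

What would the climb cost? The forecaster judged that the transfer would be costly. It reasoned that the carbon-hydrogen bond on C6 would be strong, and mistook that bond for unactivated, though it is α to the hydroxyl oxygen, which activates it. It thought the methoxy group would give no real help to the loss of H6. The forecaster argued that the imine carbon should be only moderately electrophilic. It reasoned that the furan ring would make C1 less eager to accept H6. It thought H6 would have to pass between two carbons at some cost. The forecaster guessed one figure for the barrier, counted from the complex of the two partners.

What would the transition state look like? The forecaster expected the move of H3 to be further on than the move of H6. It guessed one length for O3-H3 and one for H6-C1. It expected the step to be roughly thermoneutral to mildly endothermic. The forecaster concluded that the transition state should be central.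

That is enough reasoning from the drawing. I keep these guesses in mind and go to the calculation, one question at a time. I fix the convention for energies now: unless something else is named, an energy here is an electronic energy at ωB97M-V/def2-TZVP on geometries from B3LYP-D3(BJ)/def2-SVP in the gas phase and a barrier is counted from the complex of the two partners.

The frontier orbitals are my starting point: the gap from the HOMO of partner A to the LUMO of partner B at B3LYP-D3(BJ)/def2-SVP, 5.8 eV, is smaller than the gap from the HOMO of partner B to the LUMO of partner A at B3LYP-D3(BJ)/def2-SVP, 7.5 eV. The transition state itself carries a single imaginary frequency of 798i cm-1. What does it take to bend the partners into that shape? The 79.6 kcal/mol of electronic energy to distort partner A, the 9.9 kcal/mol of electronic energy to distort partner B and the electronic interaction energy of -66.9 kcal/mol between them add up to the barrier of 22.6 kcal/mol in electronic energy above the separated molecules at B3LYP-D3(BJ)/def2-SVP in the gas phase. Next comes the quantity I care about, the climb from the complex. The calculation gives a barrier of 41.7 kcal/mol at ωB97M-V/def2-TZVP//B3LYP-D3(BJ)/def2-SVP in the gas phase, in electronic energy, above the complex of the two partners. The blind forecast of 38.0 kcal/mol for the barrier in electronic energy above the complex of the two partners at ωB97M-V/def2-TZVP//B3LYP-D3(BJ)/def2-SVP in the gas phase lies 3.7 kcal/mol under the calculated value.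

Now the bonds, one at a time. For the bond that H6 makes to C1, the optimised structure has H6-C1 at 1.53 Å at the transition state. The forecast of 1.40 Å for H6-C1 is 0.13 Å shorter than the calculated value. On the C6 side of H6, the calculation has H6-C6 at 1.11 Å at the reactant end of the path and then H6-C6 at 1.27 Å at the transition state. Over on the oxygen, the path has O3-H3 at 0.99 Å at the reactant end of the path and then O3-H3 at 1.46 Å at the transition state. The forecast of 1.15 Å for O3-H3 is 0.31 Å shorter than the calculated value. Where H3 lands, the computed path has H3-N4 at 1.10 Å and then H3-N4 at 1.02 Å at the product end of the path.

I move from lengths to electrons. Bond orders are Wiberg bond orders in the IAO basis and charges are IAO charges, at B3LYP-D3(BJ)/def2-SVP. I follow the charge between the molecules: partner A has taken up 0.04 e of charge at the transition state, and partner B has given up 0.04 e of charge at the transition state. How far has each bond come? Around H3, the calculation has a bond order of 0.23 for O3-H3 at the transition state beside a bond order of 0.66 for H3-N4. Around H6, I read a bond order of 0.58 for H6-C6 beside a bond order of 0.32 for H6-C1. On the H3 side, O3-H3 has covered 71% of the way to its product bond order, and H3-N4 has covered 70% of the way to its product bond order. On the H6 side, H6-C6 has covered 38% of the way to its product bond order, and H6-C1 has covered 35% of the way to its product bond order. Across all of them, the four forming and breaking bonds have made 54% of their change in bond order on average. The blind forecast that the transition state would be central holds: this is a central transition state.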